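Which bonds change in the step `O=[N+]([O-])c1cccc([C@@H:9]2[CH:3]=[CH:1][CH2:6]2)c1>>O=[N+]([O-])c1cccc(/[CH:9]=[CH:3]/[CH:1]=[CH2:6])c1`, and what barrier does the calculation give for it?

The bond to break is C9-C6, and no pair of atoms that is unbonded in the reactant becomes bonded in the product. C9-C3 and C1-C6 each rise to a double bond, and C3-C1 drops to a single bond. The step drawn here, read from left to right, is an electrocyclic ring opening of a cyclobutene.

The reactant holds a four-membered carbon ring with one double bond in it. Its atoms run C9, C3, C1, C6 and back to C9, and the double bond lies between C3 and C1. C9 bears a hydrogen and an aryl group, and it is a stereocentre with its configuration drawn. C3 and C1 each bear one hydrogen, and C6 is a methylene group with two. The aryl group is a benzene ring with a nitro group meta to the carbon joined to C9. That nitro group, with its positively charged nitrogen and negatively charged oxygen, stands on the benzene ring and on none of the four labelled atoms. Reactant and product are isomers, with the same atoms connected differently.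

The product is an open chain of four carbons with new double bonds at C9-C3 and C1-C6. C9 keeps its hydrogen and the aryl group, and no stereocentre remains there. C6 is now a methylene end, and the double bond at C9-C3 is drawn E, with the aryl group and C1 on opposite sides.

Electronic energies in the gas phase, barriers from the reactant at its lowest located minimum; both levels on geometries from B3LYP-D3(BJ)/def2-SVP. +0.8 kcal/mol: by so much this step's barrier moves from M06-2X/def2-TZVP, 31.1 kcal/mol, to ωB97M-V/def2-TZVP, 31.9 kcal/mol. Of its class 208 steps are computed alike: for them that move has a median of +0.3 kcal/mol, and eight of ten lie between 0.0 kcal/mol and +0.9 kcal/mol: this step lies inside that span. Between M06-2X/def2-TZVP and ωB97M-V/def2-TZVP the class's median move is small, +0.3 kcal/mol: on a next step of this class computed alike it is the allowance that counts: 0.6 kcal/mol around the barrier at M06-2X/def2-TZVP with the median added, as in eight of ten or more of these steps. For this step the sum is 31.4 kcal/mol and the barrier at ωB97M-V/def2-TZVP 31.9 kcal/mol: 0.5 kcal/mol apart, within the allowance.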